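The first thing the forecaster took in was the drawn step itself: `COC[NH2+:6][BH3-:3].Clc1ccccc1[CH:4]=[O:2]>>COC[NH:6][BH2:3].Clc1ccccc1[CH2:4][OH:2]`. The step drawn here, read from left to right, is a transfer of two hydrogens from an amine borane to a carbonyl group. Partner A is `[BH3-:3][NH2+:6]COC`, which bears H3, B3, N6 and H6, and partner B is `[O:2]=[CH:4]c1ccccc1Cl`, which bears O2 and C4.

What can be read straight from the drawing? In partner A, B3 and N6 are joined, H3 sits on B3 and H6 sits on N6. N6 also bears a methoxymethyl group. In partner B, C4 is double-bonded to O2 and carries the ring, and a chlorine stands on the ring carbon next to the one bearing C4. Two bonds form, H3-C4 and H6-O2, and two break, B3-H3 and H6-N6. That much is certain. What has to be known beyond it is how high the barrier stands, how long the changing bonds are at the top, and where on the path the top lies.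

The forecaster reasoned that the step should be strongly exothermic on the carbonyl side, and that the transition state should therefore lie early. The forecaster reasoned that the chlorine would withdraw electron density and make C4 more electrophilic. It argued that delivering H3 to C4 should then cost less. The forecaster inferred that H3 would reach C4 with comparatively little stretching of B3-H3. At the transition state B3-H3 was expected to be only modestly elongated, and H3-C4 was expected to be still long. The forecaster thought that the methoxymethyl group would make H6-N6 a little more acidic and ease the transfer of H6. The forecaster concluded that both groups should bring the barrier below that of an unactivated aldehyde.

Each of these claims needs its own number. Start with H3: how far has it moved from B3? The calculation sets B3-H3 measuring 1.23 Å at the reactant end of the path beside B3-H3 measuring 1.38 Å at the transition state. The forecast of 1.34 Å for B3-H3 proved 0.04 Å too short, which counts as a hit.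

And how close has H3 come to C4? The computed path has H3-C4 measuring 1.10 Å at the product end of the path and H3-C4 measuring 1.37 Å at the transition state. The forecast of 1.48 Å for H3-C4 proved 0.11 Å too long.

What of H6, the other hydrogen on the move? On N6 the path passes through H6-N6 measuring 1.03 Å at the reactant end of the path and H6-N6 measuring 1.14 Å at the transition state. On O2 it passes through H6-O2 measuring 1.38 Å and ends with H6-O2 measuring 0.97 Å at the product end of the path.

Now the energies, which need a stated footing. Energies are given in electronic energy at ωB97M-V/def2-TZVP//B3LYP-D3(BJ)/def2-SVP in the gas phase and a barrier is counted from the separated molecules, unless something else is named. What is the whole step worth? The calculation arrives at a -22.1 kcal/mol reaction energy between the separate, relaxed molecules of the two sides, in electronic energy at ωB97M-V/def2-TZVP//B3LYP-D3(BJ)/def2-SVP in the gas phase. Does the route climb in one go or in parts? The path has a single stage. How high is the climb? The path must cross a barrier that comes to 4.0 kcal/mol above the separated molecules, in electronic energy at ωB97M-V/def2-TZVP//B3LYP-D3(BJ)/def2-SVP in the gas phase. The blind forecast of 17.0 kcal/mol for the barrier in electronic energy above the separated molecules at ωB97M-V/def2-TZVP//B3LYP-D3(BJ)/def2-SVP in the gas phase proved 13.0 kcal/mol too high.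

Which way do electrons go between the two partners? The frontier orbitals offer a starting point: the gap from the HOMO of partner B to the LUMO of partner A at B3LYP-D3(BJ)/def2-SVP, 7.6 eV, is larger than the gap from the HOMO of partner A to the LUMO of partner B at B3LYP-D3(BJ)/def2-SVP, 5.3 eV. Charges at the top of the path give the direct answer. By bond order is meant the Wiberg bond order in the IAO basis, by charge the IAO charge, at B3LYP-D3(BJ)/def2-SVP. Partner A has given up 0.31 e of charge at the transition state, and partner B has taken up 0.31 e of charge at the transition state. Where does the charge sit? Partner B carries a charge of -0.41 e on O2 at the reactant end of the path and then a charge of -0.56 e on O2 at the transition state. The boron end of partner A carries a charge of -0.37 e on B3 at the reactant end of the path and then a charge of -0.16 e on B3 at the transition state. The migrating hydrogen there carries a charge of -0.05 e on H3 at the reactant end of the path and then a charge of 0.05 e on H3 at the transition state.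

The last question is how far the bonds have come. H3 sits between a B3-H3 bond order of 0.49 and an H3-C4 bond order of 0.44. H6 sits between an H6-N6 bond order of 0.61 and an H6-O2 bond order of 0.28. The skeleton of the reacting atoms shows a C4-O2 bond order of 1.35 and a B3-N6 bond order of 0.91. Bond orders alone leave open what share of the journey each bond has made, and that share needs the two ends of the path. For the hydrogen from boron, B3-H3 has covered 50% of the way to its product bond order, and H3-C4 has covered 47% of the way to its product bond order. For the hydrogen from nitrogen, H6-N6 has covered 27% of the way to its product bond order, and H6-O2 has covered 27% of the way to its product bond order. The calculation assigns a synchronicity of 0.81 at the transition state. The four forming and breaking bonds have made 38% of their change in bond order on average at the transition state. The blind forecast that the transition state would be early holds: the saddle point is early.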